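`C[C:6]1(C)[CH:4]=[C:1](c2cccc(Cl)c2)[CH:3]=[CH:8][S:5]1`

The saturated ring carbon C6 of the reactant carries two methyl groups and is bonded to S5 on one side and to C4 on the other. A chlorophenyl group stands on C1, which lies between C4 and C3, and C8, next to sulfur, bears one hydrogen. The step as drawn is `C[C:6]1(C)[CH:4]=[C:1](c2cccc(Cl)c2)[CH:3]=[CH:8][S:5]1>>C[C:6](C)=[CH:4]/[C:1](c1cccc(Cl)c1)=[CH:3]\[CH:8]=[S:5]`. The step drawn here, read from left to right, is a six-electron ring opening of a 2H-thiopyran, in which the bond from sulfur to the saturated ring carbon breaks, to an open-chain thiocarbonyl compound with a cis middle double bond. Reading the two drawings against each other, S5-C6 breaks. S5-C8 rises to a double bond, C6-C4 rises to a double bond and C1-C3 rises to a double bond, while C4-C1 drops to a single bond and C3-C8 drops to a single bond. C6 keeps both methyl groups, and C1 keeps the chlorophenyl group. How high is the saddle point between these two structures? From which starting point is that height counted, and how does the number move with the level of theory and the medium? Where does the step end in energy?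

Read every energy as electronic energy at ωB97M-V/def2-TZVP on geometries from B3LYP-D3(BJ)/def2-SVP in the gas phase unless the sentence names something else, and every barrier as measured from the reactant at its lowest located minimum. For this ring opening the calculation arrives at a barrier above the reactant at its lowest located minimum, in electronic energy at ωB97M-V/def2-TZVP//B3LYP-D3(BJ)/def2-SVP in the gas phase that comes to 29.9 kcal/mol. The minimum at the reactant end of the path is a starting point of its own, and from there the count gives a barrier above the minimum at the reactant end of the path, in electronic energy at ωB97M-V/def2-TZVP//B3LYP-D3(BJ)/def2-SVP in the gas phase that comes to 29.9 kcal/mol.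

Which number belongs to which level? On the geometries optimised at B3LYP-D3(BJ)/def2-SVP, the saddle point's and those of the minima on both sides, the barrier in electronic energy above the reactant at its lowest located minimum in the gas phase comes to 21.4 kcal/mol at B3LYP-D3(BJ)/def2-SVP, 20.7 kcal/mol at B3LYP-D3(BJ)/6-31G(d), 21.7 kcal/mol at B3LYP-D3(BJ)/def2-TZVP, 27.8 kcal/mol at ωB97X-D/def2-SVP and 29.9 kcal/mol at ωB97M-V/def2-TZVP. Three comparisons then start from the geometry's own level. Going from B3LYP-D3(BJ)/def2-SVP to B3LYP-D3(BJ)/6-31G(d)//B3LYP-D3(BJ)/def2-SVP, in electronic energy in the gas phase, moves the barrier, counted from the reactant at its lowest located minimum, by 0.7 kcal/mol, which counts as about the same. Next, going from B3LYP-D3(BJ)/def2-SVP to B3LYP-D3(BJ)/def2-TZVP//B3LYP-D3(BJ)/def2-SVP, in electronic energy in the gas phase, moves the barrier, counted from the reactant at its lowest located minimum, by 0.3 kcal/mol, which counts as about the same. The third comparison changes the functional, and going from B3LYP-D3(BJ)/def2-SVP to ωB97X-D/def2-SVP//B3LYP-D3(BJ)/def2-SVP, in electronic energy in the gas phase, raises the barrier, counted from the reactant at its lowest located minimum, by 6.4 kcal/mol.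

Continuum media come last. The barrier, counted from the reactant at its lowest located minimum, moves by 0.5 kcal/mol, which counts as about the same, on the way from the gas phase into a conductor-like polarizable continuum model of acetonitrile, at B3LYP-D3(BJ)/def2-SVP, in electronic energy, and the barrier, counted from the reactant at its lowest located minimum, moves by 0.4 kcal/mol, which counts as about the same, on the way from the gas phase into the SMD (solvation model based on density) continuum model of acetonitrile, at B3LYP-D3(BJ)/def2-SVP, in electronic energy. Next, the barrier, counted from the reactant at its lowest located minimum, moves by 0.2 kcal/mol, which counts as about the same, on the way from the gas phase into a conductor-like polarizable continuum model of toluene, at B3LYP-D3(BJ)/def2-SVP, in electronic energy, and the barrier, counted from the reactant at its lowest located minimum, moves by 0.3 kcal/mol, which counts as about the same, on the way from the gas phase into the SMD (solvation model based on density) continuum model of toluene, at B3LYP-D3(BJ)/def2-SVP, in electronic energy.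

The opening ends with a 16.8 kcal/mol reaction energy between the minima at the two ends of the path, in electronic energy at B3LYP-D3(BJ)/def2-SVP in the gas phase. The step has a 23.0 kcal/mol reaction energy between the minima at the two ends of the path, in electronic energy at ωB97M-V/def2-TZVP//B3LYP-D3(BJ)/def2-SVP in the gas phase.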